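`CC(C)Oc1cccc([C:9]2=[CH:1][C:3](=[O:10])[C:8](=[O:7])[O:4]2)c1`

The ring of the reactant has five atoms: O4, C8, C3, C1 and C9. C8 carries the carbonyl oxygen O7 and is bonded to the ring oxygen O4 and to C3. C3 carries a second carbonyl oxygen, O10, and is bonded to C1, the one ring carbon with a hydrogen. C1 is double-bonded to C9, and C9 holds O4 and an aryl group, a phenyl ring with an isopropoxy group meta to the point of attachment.

The step as drawn is `CC(C)Oc1cccc([C:9]2=[CH:1][C:3](=[O:10])[C:8](=[O:7])[O:4]2)c1>>CC(C)Oc1cccc([C:9]([CH:1]=[C:3]=[O:10])=[O:4])c1.[C-:8]#[O+:7]`.

The step drawn here, read from left to right, is a loss of carbon monoxide from a furan-2,3-dione to an alpha-oxoketene.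

Two bonds break, O4-C8 and C8-C3, and both of them end on C8. C8 leaves with O7 as carbon monoxide, and C8-O7 rises to a triple bond. In the remaining fragment, O4-C9 rises to a double bond, C1-C9 drops to a single bond and C3-C1 rises to a double bond, and O10 stays on C3 as the oxygen of the ketene. The aryl group stays on C9.

That leaves the path itself to follow, with the atoms at C8 in view. Unless something else is named, an energy here is an electronic energy at B3LYP-D3(BJ)/def2-SVP in the gas phase, and a barrier is counted from the minimum at the reactant end of the path. By bond order is meant the Wiberg bond order in the IAO basis, by charge the IAO charge. The two distances to watch run from C8 to O4 and from C8 to C3. 2% into the stretch of the path in which the bonds change, the electronic energy at B3LYP-D3(BJ)/def2-SVP in the gas phase stands at 5.8 kcal/mol above the minimum at the reactant end of the path; O4-C8 is 1.48 Å long (bond order 0.88), C8-C3 is 1.62 Å long (0.83).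

Do O4-C8 and C8-C3 break together, or one after the other? Along the path O4-C8 changes before C8-C3. For each bond on its own, O4-C8 is half changed at 27% of the stretch of the path in which the bonds change, and C8-C3 is half changed at 43% of that stretch.

Where does the transition state lie? The transition state comes at 49% of that stretch. Looking at the two bonds there, at the transition state, O4-C8 is further along than C8-C3. As for its position, judged by how far the bond changes have come at the transition state, 67% on average (under 40% early, over 60% late), the transition state is late; the per cent of the stretch says where it lies on the way, which is another measure.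

How high does the path climb to that saddle point? The calculation finds a barrier in electronic energy above the minimum at the reactant end of the path at B3LYP-D3(BJ)/def2-SVP in the gas phase that comes to 28.7 kcal/mol. Beside it stands a barrier in electronic energy above the minimum at the reactant end of the path at ωB97M-V/def2-TZVP//B3LYP-D3(BJ)/def2-SVP in the gas phase that comes to 28.5 kcal/mol. Over its whole length, the path runs in one stage.

Beyond the saddle point, look again at C8 and at the two bonds that tie it to O4 and C3. 98% into the stretch of the path in which the bonds change, the electronic energy at B3LYP-D3(BJ)/def2-SVP in the gas phase stands at 23.7 kcal/mol above the minimum at the reactant end of the path; O4-C8 is 2.47 Å long (bond order 0.07), C8-C3 is 2.71 Å long (0.05). At 98% of that stretch the path is not yet at its end: the energy there lies 4.2 kcal/mol above the minimum at the product end of the path. The step comes with a reaction energy in electronic energy between the minima at the two ends of the path at B3LYP-D3(BJ)/def2-SVP in the gas phase that comes to 19.5 kcal/mol.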